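What happens, bond by bond, when this ring gives up carbon dioxide?

Let us take it slowly and begin at the reactant end of the path, with the ring whole. The reaction as drawn is `COCC[CH2:9][c:4]1[n:3][o:5][c:6](=O)[o:8]1>>COCC[CH2:9][N:3]=[C:4]=[O:8].O=[C:6]=[O:5]`. As drawn, from left to right, this step is a loss of carbon dioxide from a dioxazolone to an isocyanate (the Lossen type).

The reactant has a five-membered ring and a chain that ends in a methoxy group. Walk round `COCC[CH2:9][c:4]1[n:3][o:5][c:6](=O)[o:8]1` with the labels. C4 is bonded to N3 and to O8, O5 links N3 to C6, and C6 is bonded to O8 and also carries a carbonyl oxygen. The chain is joined to the ring at C4, through its carbon C9.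

Now the other side. The isocyanate `COCC[CH2:9][N:3]=[C:4]=[O:8]` has C9 bonded to N3, N3 to C4 and C4 to O8, and the remaining two ring atoms, C6 and O5, leave in `O=[C:6]=[O:5]` with the carbonyl oxygen. Set the two sides next to each other and the changes can be read off: C9-N3 forms, while C9-C4, N3-O5 and C6-O8 break. C4-O8 rises to a double bond, and so does O5-C6. So C9 changes partner, from C4 to N3, and the ring comes apart.

Now to the path itself. What follows is electronic energy at B3LYP-D3(BJ)/def2-SVP in the gas phase, with each barrier counted from the minimum at the reactant end of the path, wherever nothing else is named. Bond orders are Wiberg bond orders in the IAO basis.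

Look at the ring bonds C6-O8 and N3-O5, and keep an eye on C9 as well: once 26% of the stretch of the path in which the bonds change lies behind, the electronic energy at B3LYP-D3(BJ)/def2-SVP in the gas phase has come to 33.9 kcal/mol above the minimum at the reactant end of the path; C9-N3 measures 2.30 Å (bond order 0.06), C9-C4 measures 1.53 Å (0.91), N3-O5 measures 1.76 Å (0.60), C6-O8 measures 1.99 Å (0.35).

Do C9-N3, C9-C4, N3-O5 and C6-O8 change together or one after the other? Along the path N3-O5 changes before C9-N3, and along the path C6-O8 changes before C9-C4. Likewise, along the path N3-O5 changes before C9-C4, and along the path C9-N3 lags behind C6-O8. The path has a single stage.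

With C6-O8 and N3-O5 in mind, where does the transition state lie? 39% of the stretch of the path in which the bonds change lies before the transition state. The climb to it comes out as a barrier of 38.2 kcal/mol at B3LYP-D3(BJ)/def2-SVP in the gas phase, in electronic energy, above the minimum at the reactant end of the path. Beside that figure stands a barrier of 41.8 kcal/mol at ωB97M-V/def2-TZVP//B3LYP-D3(BJ)/def2-SVP in the gas phase, in electronic energy, above the minimum at the reactant end of the path.

How far have C9-N3 and the other bonds come at that transition state? Judged by how far the bond changes have come at the transition state, 46% on average (under 40% early, over 60% late), the transition state is central; the per cent of the stretch says where it lies on the way, which is another measure.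

How do N3-O5 and C6-O8 stand against C9-N3 and C9-C4 at the transition state? At the transition state, C9-N3 is less advanced than N3-O5, and N3-O5 is further along than C9-C4 at the transition state. In the same way, C6-O8 is further along than C9-N3 at the transition state, and C6-O8 is further along than C9-C4 at the transition state.

Now follow C9 over to N3, and read C9-C4 beside C9-N3: once 97% of the stretch of the path in which the bonds change lies behind, the electronic energy at B3LYP-D3(BJ)/def2-SVP in the gas phase has come to 12.6 kcal/mol below the minimum at the reactant end of the path; C9-N3 measures 1.56 Å (bond order 0.84), C9-C4 measures 2.05 Å (0.09), N3-O5 measures 2.77 Å (0.00), C6-O8 measures 2.56 Å (0.01). From the point at 97% of that stretch the energy has 32.1 kcal/mol yet to fall to the minimum at the product end of the path. The step as a whole has a reaction energy of -44.7 kcal/mol at B3LYP-D3(BJ)/def2-SVP in the gas phase, in electronic energy, between the minima at the two ends of the path.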